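`CC(=O)O[C:4]([CH:9]=[CH2:5])=[CH2:6].O=C[C:2](F)=[CH2:7]`

On one partner an acetate group stands on C4, which is doubly bonded to C6 and joined to C9, and C9 is doubly bonded to C5. On the other partner C2 carries a fluorine and a formyl group and is doubly bonded to C7. The step as drawn is `CC(=O)O[C:4]([CH:9]=[CH2:5])=[CH2:6].O=C[C:2](F)=[CH2:7]>>CC(=O)O[C:4]1=[CH:9][CH2:5][C@:2](F)(C=O)[CH2:7][CH2:6]1`.

As drawn, from left to right, this step is a Diels-Alder reaction.

Two bonds form, C5-C2 and C6-C7. C9-C4 rises to a double bond. C5-C9 drops to a single bond, C4-C6 drops to a single bond, and C2-C7 drops to a single bond. The saddle point between the two ends is the endo one, and its reacting atoms form a ring of six atoms.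

How high is the barrier of this step? Does it stay one number when the kind of energy changes, and when the count starts somewhere else?

Unless something else is named, an energy here is an electronic energy at ωB97M-V/def2-TZVP on geometries from B3LYP-D3(BJ)/def2-SVP in the gas phase and a barrier is counted from the separated molecules. On that footing this saddle point carries a barrier of 16.4 kcal/mol above the separated molecules, in electronic energy at ωB97M-V/def2-TZVP//B3LYP-D3(BJ)/def2-SVP in the gas phase.

Now the kinds of energy, one at a time. Zero-point energy is the first addition, and with it the step has a barrier of 18.0 kcal/mol above the separated molecules, in electronic energy with zero-point energy at ωB97M-V/def2-TZVP//B3LYP-D3(BJ)/def2-SVP in the gas phase. The enthalpy of activation is the heat content of the transition state minus that of the starting molecules, which means the bare energy with the vibrational and thermal terms included. In enthalpy the step has a barrier of 17.3 kcal/mol above the separated molecules, in enthalpy at ωB97M-V/def2-TZVP//B3LYP-D3(BJ)/def2-SVP in the gas phase. Free energy comes next, and there the calculation arrives at a barrier of 31.7 kcal/mol above the separated molecules, in free energy (harmonic, 1 atm) at ωB97M-V/def2-TZVP//B3LYP-D3(BJ)/def2-SVP in the gas phase. The treatment of the low modes is the next choice, and it leads to a barrier of 32.0 kcal/mol above the separated molecules, in free energy (low modes after Grimme, 1 atm) at ωB97M-V/def2-TZVP//B3LYP-D3(BJ)/def2-SVP in the gas phase. The standard state is the last choice, with a barrier of 29.8 kcal/mol above the separated molecules, in free energy (harmonic, 1 M) at ωB97M-V/def2-TZVP//B3LYP-D3(BJ)/def2-SVP in the gas phase for the harmonic treatment and a barrier of 30.1 kcal/mol above the separated molecules, in free energy (low modes after Grimme, 1 M) at ωB97M-V/def2-TZVP//B3LYP-D3(BJ)/def2-SVP in the gas phase for the other.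

So far every count has started from the separated molecules. The two partners also form a complex, and a count can start there. From that complex the step faces a barrier of 21.4 kcal/mol above the complex of the two partners, in electronic energy at ωB97M-V/def2-TZVP//B3LYP-D3(BJ)/def2-SVP in the gas phase. The free-energy counterpart is a barrier of 23.6 kcal/mol above the complex of the two partners, in free energy (low modes after Grimme, 1 atm) at ωB97M-V/def2-TZVP//B3LYP-D3(BJ)/def2-SVP in the gas phase. How far apart do the two zeros lie? Counted from the complex of the two partners the barrier in electronic energy at B3LYP-D3(BJ)/def2-SVP in the gas phase is 6.8 kcal/mol higher than counted from the separated molecules. Keep basis-set superposition in mind: with a double-zeta basis, partners that sit close use each other's basis functions, so the complex and the saddle point both come out a few kcal/mol too low relative to the separated molecules.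

Where does the step lead? The step has a reaction energy that comes to -42.2 kcal/mol between the minima at the two ends of the path, in electronic energy at ωB97M-V/def2-TZVP//B3LYP-D3(BJ)/def2-SVP in the gas phase. The path has a reaction energy that comes to -37.1 kcal/mol between the minima at the two ends of the path, in electronic energy at B3LYP-D3(BJ)/def2-SVP in the gas phase.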